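`C[C:7]1=[CH:5]C[CH:2]=[CH:1]1.C1COC([CH:6]=[O:4])O1`

How high is the barrier of this step, and how far does that number differ from one level of theory to another?

The bonds to make are C2-C6 and C5-O4, in the reaction `C[C:7]1=[CH:5]C[CH:2]=[CH:1]1.C1COC([CH:6]=[O:4])O1>>C[C:7]1=[CH:1][C@H:2]2C[C@@H:5]1[O:4][C@H:6]2C1OCCO1`. C6-O4, C2-C1 and C7-C5 each drop to a single bond, and C1-C7 rises to a double bond. These changes run over C2, C1, C7 and C5 of the five-membered ring, which carries the methyl group on C7, and over C6 and O4 of the aldehyde group. The step drawn here, read from left to right, is a hetero-Diels-Alder reaction of a diene with a heterodienophile. At the saddle point the reacting atoms form a ring of six atoms, and its shape is endo.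

The saddle point and the minima on both sides were optimised at B3LYP-D3(BJ)/def2-SVP, and every other level is a single point on those geometries. So there are two questions to put. What barrier does each level give for these structures? And how far does each one lie from the geometry's own level?

Unless something else is named, an energy here is an electronic energy at B3LYP-D3(BJ)/def2-SVP in the gas phase and a barrier is counted from the separated molecules. The climb to the saddle point comes out as a barrier that comes to 8.6 kcal/mol in electronic energy above the separated molecules at B3LYP-D3(BJ)/def2-SVP in the gas phase. The first single point on those structures brings a barrier that comes to 17.5 kcal/mol in electronic energy above the separated molecules at B3LYP/def2-SVP//B3LYP-D3(BJ)/def2-SVP in the gas phase. A second single point shows a barrier that comes to 5.8 kcal/mol in electronic energy above the separated molecules at PBE0-D3(BJ)/def2-SVP//B3LYP-D3(BJ)/def2-SVP in the gas phase. The two remaining levels use another basis set. One of them has a barrier that comes to 12.7 kcal/mol in electronic energy above the separated molecules at M06-2X/6-311+G(d,p)//B3LYP-D3(BJ)/def2-SVP in the gas phase. The other has a barrier that comes to 13.7 kcal/mol in electronic energy above the separated molecules at ωB97X-D/6-311+G(d,p)//B3LYP-D3(BJ)/def2-SVP in the gas phase.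

Now the product side, taken in the same order. The geometry's own level yields a reaction energy that comes to -15.9 kcal/mol in electronic energy between the separate, relaxed molecules of the two sides at B3LYP-D3(BJ)/def2-SVP in the gas phase. Next comes a reaction energy that comes to -7.2 kcal/mol in electronic energy between the separate, relaxed molecules of the two sides at B3LYP/def2-SVP//B3LYP-D3(BJ)/def2-SVP in the gas phase. The calculation then has a reaction energy that comes to -24.1 kcal/mol in electronic energy between the separate, relaxed molecules of the two sides at PBE0-D3(BJ)/def2-SVP//B3LYP-D3(BJ)/def2-SVP in the gas phase. With the other basis set there is a reaction energy that comes to -17.1 kcal/mol in electronic energy between the separate, relaxed molecules of the two sides at M06-2X/6-311+G(d,p)//B3LYP-D3(BJ)/def2-SVP in the gas phase. The list closes with a reaction energy that comes to -15.1 kcal/mol in electronic energy between the separate, relaxed molecules of the two sides at ωB97X-D/6-311+G(d,p)//B3LYP-D3(BJ)/def2-SVP in the gas phase.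

Back to the barrier, and to the shifts. What does the dispersion term do by itself? At B3LYP-D3(BJ)/def2-SVP, in electronic energy, the D3(BJ) dispersion term lowers the barrier, counted from the separated molecules, by 8.9 kcal/mol. And how far away is the next level in the order? From B3LYP-D3(BJ)/def2-SVP to PBE0-D3(BJ)/def2-SVP//B3LYP-D3(BJ)/def2-SVP the barrier, counted from the separated molecules, falls by 2.8 kcal/mol; both barriers are in electronic energy in the gas phase. Two levels remain, and both carry the other basis set. From B3LYP-D3(BJ)/def2-SVP to M06-2X/6-311+G(d,p)//B3LYP-D3(BJ)/def2-SVP the barrier, counted from the separated molecules, rises by 4.1 kcal/mol; both barriers are in electronic energy in the gas phase. Finally, from B3LYP-D3(BJ)/def2-SVP to ωB97X-D/6-311+G(d,p)//B3LYP-D3(BJ)/def2-SVP the barrier, counted from the separated molecules, rises by 5.1 kcal/mol; both barriers are in electronic energy in the gas phase.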